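What barrier does this step have in two kinds of calculation, and what do I allow for on a next step of its kind?

Let us start with what sits on the atoms that react. Both molecules are the same compound, `O=C=CC(F)(F)F`. Each has an oxygen doubly bonded to a central carbon, and that carbon is doubly bonded to a terminal carbon. The central carbon bears the oxygen and nothing else; the terminal carbon bears one hydrogen and one trifluoromethyl group. Here is the reaction with its labels: `O=[C:1]=[CH:6]C(F)(F)F.O=[C:3]=[CH:4]C(F)(F)F>>O=[C:1]1[C@@H:6](C(F)(F)F)[C:3](=O)[C@@H:4]1C(F)(F)F`. As drawn, from left to right, this step is a [2+2] cycloaddition of two ketenes to a cyclobutane-1,3-dione.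

Now put names on the atoms. In the first molecule, C1 is the central carbon and C6 the terminal carbon with the hydrogen and the trifluoromethyl group. In the second molecule, C3 is the central carbon and C4 the terminal one, with the same substituents. The labels show a crossed pairing: each terminal carbon bonds to the central carbon of the other molecule. C6-C3 forms, and C1-C4 forms. Inside each molecule the carbon-carbon double bond is given up: C6-C1 drops to a single bond, and C4-C3 drops to a single bond. The carbon-oxygen double bonds stand on both sides of the arrow, and each trifluoromethyl group stays on its carbon.

What is new in the product is a ring of four carbons, in the order C1, C6, C3, C4. The carbonyl carbons C1 and C3 alternate with C6 and C4, each of which now bears two ring bonds, a hydrogen and a trifluoromethyl group, and the drawing gives C4 and C6 a defined configuration.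

Electronic energies in the gas phase, barriers from the separated molecules; both levels on geometries from B3LYP-D3(BJ)/def2-SVP. +5.5 kcal/mol: by so much this step's barrier moves from B3LYP-D3(BJ)/def2-SVP, 19.6 kcal/mol, to ωB97M-V/def2-TZVP, 25.1 kcal/mol. The class's own record, 99 steps computed alike: a median move of +4.6 kcal/mol, eight of ten from +3.6 kcal/mol to +5.9 kcal/mol: this step lies inside that span. A next step of this class computed alike: its barrier at B3LYP-D3(BJ)/def2-SVP plus the class's median, give or take 1.3 kcal/mol, is what to expect at ωB97M-V/def2-TZVP: it held in eight of ten or more of these steps. On this step itself 19.6 kcal/mol with the median added gives 24.2 kcal/mol, 0.9 kcal/mol from the 25.1 kcal/mol at ωB97M-V/def2-TZVP: within that allowance; taken as it is, the barrier at B3LYP-D3(BJ)/def2-SVP misses that at ωB97M-V/def2-TZVP by 5.5 kcal/mol; this step is one of the 99 steps counted.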